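I read the drawing: `c1c[c:6]([N:1]=[N+:5]=[N-:2])[n:9]cc1C1CC1>>c1c[c:6]2[n:1][n:5][n:2][n:9]2cc1C1CC1`. The azide group sits on C6. N9 is the ring nitrogen next to C6. The chain runs N1, N5, N2, and N2 is its free end. The cyclopropyl group sits on a ring carbon that touches neither C6 nor N9. N9-N2 is the bond that forms. Nothing is marked to break. The product carries a five-membered ring fused to the six-membered ring.

The step drawn here, read from left to right, is an azide-tetrazole ring closure.

The forecaster reasoned that N9 would give its lone pair to N2. It judged that lone pairs would repel in the approach, but that the geometry would be preorganized. It assumed that the cyclopropyl group would be a weak donor and would ease the closure slightly. It expected a small rotational cost inside the barrier. The forecaster expected the closed form to lie below the open azide. It reasoned that the fused ring would gain stabilization and that the azide would give up some of its own.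

My energies need a convention: unless something else is named, an energy here is an electronic energy at ωB97M-V/def2-TZVP on geometries from B3LYP-D3(BJ)/def2-SVP in the gas phase, and a barrier is counted from the reactant at its lowest located minimum. I start at the saddle point, where the calculation gives a barrier of 20.6 kcal/mol in electronic energy above the reactant at its lowest located minimum at ωB97M-V/def2-TZVP//B3LYP-D3(BJ)/def2-SVP in the gas phase. The blind forecast of 22.0 kcal/mol for the barrier in electronic energy above the reactant at its lowest located minimum at ωB97M-V/def2-TZVP//B3LYP-D3(BJ)/def2-SVP in the gas phase was 1.4 kcal/mol too high, which counts as a hit.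

That is the bare electronic energy. I move on to zero-point energy and write down a barrier of 20.0 kcal/mol in electronic energy with zero-point energy above the reactant at its lowest located minimum at ωB97M-V/def2-TZVP//B3LYP-D3(BJ)/def2-SVP in the gas phase.

The enthalpy of activation is the enthalpy difference between the transition state and the reactant, with zero-point and thermal energy counted and entropy left out. For this step I note a barrier of 19.5 kcal/mol in enthalpy above the reactant at its lowest located minimum at ωB97M-V/def2-TZVP//B3LYP-D3(BJ)/def2-SVP in the gas phase. On the geometry's own level, going from electronic energy to enthalpy at B3LYP-D3(BJ)/def2-SVP in the gas phase lowers the barrier, counted from the reactant at its lowest located minimum, by 1.1 kcal/mol.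

Free energy is my next stop, and I note a barrier of 20.7 kcal/mol in free energy (harmonic, 1 atm) above the reactant at its lowest located minimum at ωB97M-V/def2-TZVP//B3LYP-D3(BJ)/def2-SVP in the gas phase. I treat the low modes differently and have a barrier of 20.6 kcal/mol in free energy (low modes after Grimme, 1 atm) above the reactant at its lowest located minimum at ωB97M-V/def2-TZVP//B3LYP-D3(BJ)/def2-SVP in the gas phase. With the standard state changed, I find a barrier of 20.7 kcal/mol in free energy (harmonic, 1 M) above the reactant at its lowest located minimum at ωB97M-V/def2-TZVP//B3LYP-D3(BJ)/def2-SVP in the gas phase and a barrier of 20.6 kcal/mol in free energy (low modes after Grimme, 1 M) above the reactant at its lowest located minimum at ωB97M-V/def2-TZVP//B3LYP-D3(BJ)/def2-SVP in the gas phase.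

Now I keep the geometries and change the method. With the saddle point and the minima on both sides kept as optimised at B3LYP-D3(BJ)/def2-SVP, the barrier in electronic energy above the reactant at its lowest located minimum in the gas phase comes to 21.1 kcal/mol at B3LYP-D3(BJ)/def2-SVP, 21.0 kcal/mol at B3LYP-D3(BJ)/def2-TZVP, 21.7 kcal/mol at M06-2X/6-31G(d), 21.3 kcal/mol at PBE0-D3(BJ)/def2-SVP and 20.6 kcal/mol at ωB97M-V/def2-TZVP.

I take the levels one at a time. Set against B3LYP-D3(BJ)/def2-SVP, B3LYP-D3(BJ)/def2-TZVP//B3LYP-D3(BJ)/def2-SVP moves the barrier, counted from the reactant at its lowest located minimum, by 0.1 kcal/mol, which counts as about the same, both in electronic energy in the gas phase. Then, set against B3LYP-D3(BJ)/def2-SVP, M06-2X/6-31G(d)//B3LYP-D3(BJ)/def2-SVP moves the barrier, counted from the reactant at its lowest located minimum, by 0.6 kcal/mol, which counts as about the same, both in electronic energy in the gas phase. And set against B3LYP-D3(BJ)/def2-SVP, PBE0-D3(BJ)/def2-SVP//B3LYP-D3(BJ)/def2-SVP moves the barrier, counted from the reactant at its lowest located minimum, by 0.2 kcal/mol, which counts as about the same, both in electronic energy in the gas phase.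

Continuum solvent comes last. Going from the gas phase to a conductor-like polarizable continuum model of toluene at B3LYP-D3(BJ)/def2-SVP, in electronic energy, moves the barrier, counted from the reactant at its lowest located minimum, by 0.8 kcal/mol, which counts as about the same. Then going from the gas phase to the SMD (solvation model based on density) continuum model of toluene at B3LYP-D3(BJ)/def2-SVP, in electronic energy, lowers the barrier, counted from the reactant at its lowest located minimum, by 1.5 kcal/mol. I go on to the other solvent. Going from the gas phase to a conductor-like polarizable continuum model of acetonitrile at B3LYP-D3(BJ)/def2-SVP, in electronic energy, lowers the barrier, counted from the reactant at its lowest located minimum, by 1.6 kcal/mol. And going from the gas phase to the SMD (solvation model based on density) continuum model of acetonitrile at B3LYP-D3(BJ)/def2-SVP, in electronic energy, lowers the barrier, counted from the reactant at its lowest located minimum, by 2.4 kcal/mol.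

Where does the step lead? The path has a reaction energy in electronic energy between the minima at the two ends of the path at B3LYP-D3(BJ)/def2-SVP in the gas phase that comes to 1.3 kcal/mol. It also has a reaction energy in electronic energy between the minima at the two ends of the path at ωB97M-V/def2-TZVP//B3LYP-D3(BJ)/def2-SVP in the gas phase that comes to -4.6 kcal/mol. The two sides have a reaction energy in electronic energy between the separate, relaxed molecules of the two sides at ωB97M-V/def2-TZVP//B3LYP-D3(BJ)/def2-SVP in the gas phase that comes to -5.0 kcal/mol. The blind forecast of -4.0 kcal/mol for the reaction energy in electronic energy between the separate, relaxed molecules of the two sides at ωB97M-V/def2-TZVP//B3LYP-D3(BJ)/def2-SVP in the gas phase was 1.0 kcal/mol too high, which counts as a hit.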